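Start with me at the reactant end of the path, with `FC(F)(F)[C@H:2]([CH2:9][CH:5]=[CH2:1])[C:7](c1ccccc1)=[CH2:4]`. What do you see? C2 carries a hydrogen, the trifluoromethyl group and two carbon arms. One arm begins at C9, a methylene carbon joined to C5, and C5 is doubly bonded to the terminal C1. The other arm begins at C7, which bears the phenyl ring and is doubly bonded to the terminal C4. Now walk along the chain from one terminal carbon to the other. You read C1, C5, C9, C2, C7, C4, with a double bond at each end of the walk and three single bonds between them.

Now compare the other end of the path, `FC(F)(F)/[CH:2]=[C:7](\c1ccccc1)[CH2:4][CH2:1][CH:5]=[CH2:9]`. What has happened to the chain? C1 and C4, the two terminal carbons, are joined: C1-C4 is the new bond. C9-C2 is lost. C5-C9 rises to a double bond, which makes C9 a methylene end. C2-C7 rises to a double bond as well, and the trifluoromethyl group and the phenyl ring stay on the carbons that held them. C1-C5 and C7-C4 each drop to a single bond. Count them up on the drawings: one bond forms, one breaks, and the two double bonds have moved.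

The step drawn here, read from left to right, is a Cope rearrangement.

That leaves two things open. Where along the path does the transition state lie? And how high is it?

Two conventions come in here. By bond order is meant the Wiberg bond order in the IAO basis. The level is B3LYP-D3(BJ)/def2-SVP in the gas phase and the energies are given in electronic energy, unless something else is named; a barrier is counted from the minimum at the reactant end of the path.

Keep your eyes on two pairs of atoms from now on: C1 and C4, which have to become bonded, and C9 and C2, which have to part. Here is the molecule on the climb. 27% into the stretch of the path in which the bonds change, the electronic energy at B3LYP-D3(BJ)/def2-SVP in the gas phase stands at 29.8 kcal/mol above the minimum at the reactant end of the path; C1-C4 is 2.47 Å long (bond order 0.12), C9-C2 is 1.93 Å long (0.73).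

Next, go to the top of the path. Where is it? The transition state comes at 52% of the stretch of the path in which the bonds change, and judged by how far the bond changes have come, the transition state is central. What does the molecule look like there? The reacting atoms, C1, C5, C9, C2, C7 and C4, form a ring of six atoms, and the ring is a boat. What about the profile as a whole? The path runs in one stage.

So how high is this saddle point? The calculation finds a barrier in electronic energy above the minimum at the reactant end of the path at B3LYP-D3(BJ)/def2-SVP in the gas phase that comes to 37.3 kcal/mol. Right beside it stands a barrier in electronic energy above the minimum at the reactant end of the path at ωB97M-V/def2-TZVP//B3LYP-D3(BJ)/def2-SVP in the gas phase that comes to 45.3 kcal/mol.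

Now turn to the product side of the saddle point, and look once more at the same two pairs of atoms, C1 and C4, C9 and C2. 76% into the stretch of the path in which the bonds change, the electronic energy at B3LYP-D3(BJ)/def2-SVP in the gas phase stands at 29.3 kcal/mol above the minimum at the reactant end of the path; C1-C4 is 1.92 Å long (bond order 0.75), C9-C2 is 2.43 Å long (0.13).

The point at 76% of that stretch is not the path's end: its energy stands 29.0 kcal/mol above the minimum at the product end of the path. The step carries a 0.3 kcal/mol reaction energy in electronic energy between the minima at the two ends of the path at B3LYP-D3(BJ)/def2-SVP in the gas phase.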